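Question: how high is the barrier of the step `CCS[B:2](SCC)[C@H:8]1[CH:6]=[CH:7][CH:1]=[CH:4]1>>CCS[B:2](SCC)[C@@H:6]1[CH:8]=[CH:4][CH:1]=[CH:7]1` at each level of theory applied to it, and how far do those barriers lie from the barrier at the level of the geometry?

On the left, boron B2 carries two ethylthio groups, each attached through its sulfur atom, and its third bond goes to the ring carbon C8. The ring has five carbons. C8 also holds a hydrogen, and its ring neighbours are C6 and C4. Each of these two neighbours, like C7 and C1, holds one hydrogen and belongs to a drawn double bond: C6-C7 on one side of the ring and C1-C4 on the other. On the right, the same boron group stands on C6, and C6 keeps its hydrogen and now has two single ring bonds. B2-C6 forms and B2-C8 breaks. In the drawing, C8-C4 rises to a double bond, C7-C1 rises to a double bond, and C6-C7 and C1-C4 each drop to a single bond.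

The step drawn here, read from left to right, is a [1,5]-sigmatropic shift of a boryl group around a cyclopentadiene ring. The molecules on the two sides of this step are the same, though atoms have changed places: the step is degenerate.

The saddle point and the minima on both sides were optimised at B3LYP-D3(BJ)/def2-SVP in the gas phase, and each other level is a single point on those geometries. How high is the barrier at the level of the geometry? What do the two single points give for the same saddle point, and how far does each lie from that barrier?

Energies are given in electronic energy at B3LYP-D3(BJ)/def2-SVP in the gas phase, unless something else is named, and a barrier is counted from the reactant at its lowest located minimum. The calculation finds a barrier of 15.5 kcal/mol in electronic energy above the reactant at its lowest located minimum at B3LYP-D3(BJ)/def2-SVP in the gas phase. One single point yields a barrier of 15.6 kcal/mol in electronic energy above the reactant at its lowest located minimum at B3LYP/def2-SVP//B3LYP-D3(BJ)/def2-SVP in the gas phase. The other single point yields a barrier of 17.0 kcal/mol in electronic energy above the reactant at its lowest located minimum at ωB97X-D/6-311+G(d,p)//B3LYP-D3(BJ)/def2-SVP in the gas phase.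

Now the two sides of the step. Between them, the geometry's own level has a 0.0 kcal/mol reaction energy in electronic energy between the separate, relaxed molecules of the two sides at B3LYP-D3(BJ)/def2-SVP in the gas phase. The next entry is a 0.0 kcal/mol reaction energy in electronic energy between the separate, relaxed molecules of the two sides at B3LYP/def2-SVP//B3LYP-D3(BJ)/def2-SVP in the gas phase. The remaining entry is a 0.0 kcal/mol reaction energy in electronic energy between the separate, relaxed molecules of the two sides at ωB97X-D/6-311+G(d,p)//B3LYP-D3(BJ)/def2-SVP in the gas phase.

What remains is the distance of each single-point barrier from the barrier at the level of the geometry. Going from B3LYP-D3(BJ)/def2-SVP to B3LYP/def2-SVP//B3LYP-D3(BJ)/def2-SVP, in electronic energy in the gas phase, moves the barrier, counted from the reactant at its lowest located minimum, by 0.1 kcal/mol, which counts as about the same. For the remaining level, going from B3LYP-D3(BJ)/def2-SVP to ωB97X-D/6-311+G(d,p)//B3LYP-D3(BJ)/def2-SVP, in electronic energy in the gas phase, raises the barrier, counted from the reactant at its lowest located minimum, by 1.5 kcal/mol.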